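`CC(C)[CH:5]=[O:1].C[C:7](O)([OH:8])[CH3:6]`

The carbonyl carbon C5 carries an isopropyl group and one hydrogen, and it is double-bonded to O1. Its partner has a central carbon, C7, with four groups on it: the methyl group C6, a second methyl group, a plain hydroxyl group, and the hydroxyl group O8-H8. The reaction as drawn is `CC(C)[CH:5]=[O:1].C[C:7](O)([OH:8])[CH3:6]>>C[C:7](O)=[O:8].CC(C)[CH:5]([OH:1])[CH3:6]`.

Reading across the arrow, two bonds form, C6-C5 and H8-O1, and two bonds break, C7-C6 and O8-H8. C7-O8 rises to a double bond, and C5-O1 drops to a single bond. The methyl group C6 leaves C7 for C5, and H8 leaves O8 for O1. On C7 the plain hydroxyl group and the other methyl group stay in place, and on C5 the isopropyl group and the hydrogen stay too. At the transition state the reacting atoms form a ring of six atoms: C5, O1, H8, O8, C7 and C6.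

What should such a change cost? The forecaster reasoned that the carbon-carbon event would be the hard part. It reasoned that a migrating methyl group would have no lone pair or pi system to hold it in a bridge between C7 and C5. The forecaster assumed that C7-C6 would be a strong bond to break. Such a bridge should be costly, and no conjugation would relieve it. The forecaster inferred a figure for the barrier from that cost.

What should pay for it? The forecaster argued that O8 would supply the push. As H8 left, O8 should press its lone pairs into the breaking C7-C6 bond and build the new carbonyl. The forecaster concluded that the stretching of O8-H8 would begin before H8-O1 became a real bond.

The forecaster judged that the heavy-atom changes would all be incomplete at the saddle point, and that the transition state would be central. The forecaster pictured a single saddle point with no shoulder in between, and it concluded that the path would run in one stage.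

The path itself comes next, and a convention has to stand at its head: barriers are counted from the complex of the two partners; unless something else is named they are given in electronic energy, in the gas phase, at B3LYP-D3(BJ)/def2-SVP. A second convention is needed for the bonds: by bond order is meant the Wiberg bond order in the IAO basis, by charge the IAO charge.

Take the six-atom ring close to the start of the stretch, and look at the four bonds that form or break. 1% into the stretch of the path in which the bonds change, the electronic energy at B3LYP-D3(BJ)/def2-SVP in the gas phase stands at 29.9 kcal/mol above the complex of the two partners; C6-C5 is 2.60 Å long (bond order 0.03), H8-O1 is 1.58 Å long (0.12), C7-C6 is 1.70 Å long (0.92), O8-H8 is 0.97 Å long (0.74).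

The next question is the top of the climb. Where on the path does it stand? The transition state lies at 47% of the stretch of the path in which the bonds change. The climb comes out as a barrier in electronic energy above the complex of the two partners at B3LYP-D3(BJ)/def2-SVP in the gas phase that comes to 67.3 kcal/mol. Beside it stands a barrier in electronic energy above the complex of the two partners at ωB97M-V/def2-TZVP//B3LYP-D3(BJ)/def2-SVP in the gas phase that comes to 73.4 kcal/mol. For the height, the blind forecast of 60.0 kcal/mol for the barrier in electronic energy above the complex of the two partners at B3LYP-D3(BJ)/def2-SVP in the gas phase came out 7.3 kcal/mol too low. As to where the saddle point falls, the blind forecast that the transition state would be central holds: judged by how far the bond changes have come, the transition state is central.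

Is there a second maximum along the way? The forecast that the path would run in one stage holds: the path has a single stage.

That leaves the sequence of the bonds. What do the two bonds to H8 show at the transition state? O8-H8 and H8-O1 are about equally far along at the transition state. Each bond can also be placed by the point at which it passes its midway mark. O8-H8 is half changed at 48% of the stretch of the path in which the bonds change, and H8-O1 is half changed at 49% of that stretch. The two carbon bonds get the same treatment. C7-C6 is half changed at 44% of that stretch, and C6-C5 is half changed at 52% of that stretch. The blind forecast that O8-H8 would change before H8-O1 along the path stays open: the calculation does not settle it.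

Now the four bonds once more, on the far side of the saddle point, with C6 and H8 each to be looked at between their old and new partners. 51% into the stretch of the path in which the bonds change, the electronic energy at B3LYP-D3(BJ)/def2-SVP in the gas phase stands at 66.2 kcal/mol above the complex of the two partners; C6-C5 is 2.26 Å long (bond order 0.47), H8-O1 is 1.10 Å long (0.52), C7-C6 is 2.26 Å long (0.31), O8-H8 is 1.27 Å long (0.34). At 51% of that stretch the path is not yet at its end: the energy there lies 75.4 kcal/mol above the minimum at the product end of the path. The whole path carries a reaction energy in electronic energy between the minima at the two ends of the path at B3LYP-D3(BJ)/def2-SVP in the gas phase that comes to -9.2 kcal/mol.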